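`FC(F)(F)[C:1]([CH:7]=[C:10]=[O:4])=[O:2].FC(F)(F)[C:8]#[CH:3]>>FC(F)(F)[c:1]1[cH:7][c:10](=[O:4])[cH:3][c:8](C(F)(F)F)[o:2]1`

`Cl[C:1]([CH:7]=[C:10]=[O:4])=[O:2].FC(F)(F)[C:8]#[CH:3]>>FC(F)(F)[c:8]1[o:2][c:1](Cl)[cH:7][c:10](=[O:4])[cH:3]1`

One class holds both reactions shown: taken from left to right as drawn, either one is a [4+2] cycloaddition of an alpha-oxoketene with an alkyne to a 4H-pyran-4-one.

One group is all that changes between the two drawings: C1 carries a trifluoromethyl group in the trifluoromethyl member and a chloro group in the chloro member.

On the left-hand side of each reaction I see two molecules. One is the alpha-oxoketene: C1 is joined to O2 by a double bond and to C7 by a single bond, C7 is double-bonded to C10, and C10 is double-bonded to O4. The other is the alkyne, the same in both members, with a triple bond between C8 and C3, a trifluoromethyl group on C8 and a hydrogen on C3. On the right-hand side stands one molecule, a six-membered ring. Its ring atoms, in order, are O2, C8, C3, C10, C7 and C1, with O4 as a carbonyl oxygen on C10.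

The right-hand side has two bonds that the left-hand side lacks: O2-C8 and C10-C3. No drawn bond is gone outright: C8-C3 drops to a double bond, O2-C1 and C7-C10 each drop to a single bond, and C1-C7 rises to a double bond.

On the left-hand side the changed group sits directly on C1, an atom whose bonds to O2 and C7 both change. On the right-hand side it sits on C1 as well, now a ring carbon with O2 and C7 as its neighbours. O2 carries the new bond to C8, and C10, the end of the other new bond, lies two bonds from C1.

Which member has the lower, that is the more negative, reaction energy is said only for differences above 1.0 kcal/mol; a reaction energy is, for both members, the difference between the separate, relaxed molecules of the two sides, left-hand side subtracted from right-hand side; at neither level is a structure relaxed again: reactants and products stand as optimised at B3LYP-D3(BJ)/def2-SVP; neither the kind of energy nor the medium changes: each number is an electronic reaction energy in the gas phase.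

The trifluoromethyl member has a reaction energy of -58.5 kcal/mol at M06-2X/def2-TZVP, the chloro member one of -49.0 kcal/mol; the two differ by 9.5 kcal/mol, with the trifluoromethyl member the lower.

Taken at ωB97M-V/def2-TZVP, the reaction energy is -58.3 kcal/mol in the trifluoromethyl member's case and -48.4 kcal/mol in the chloro member's: a difference of 9.9 kcal/mol, and the trifluoromethyl member lies lower.

The difference, the chloro member's reaction energy less the trifluoromethyl member's, is what a formal exchange would cost or give: the chloro member's reaction forwards together with the trifluoromethyl member's backwards.

The shifts from M06-2X/def2-TZVP to ωB97M-V/def2-TZVP are +0.2 kcal/mol (the trifluoromethyl member) and +0.6 kcal/mol (the chloro member); the difference reads +9.5 kcal/mol at M06-2X/def2-TZVP and +9.9 kcal/mol at ωB97M-V/def2-TZVP and so changes by 0.4 kcal/mol.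

In this class, where 333 pairs of 229 reactions are counted, a pair's difference changes by a median of 0.3 kcal/mol, against 0.5 kcal/mol for a reaction energy alone, both as sizes; in eight pairs out of ten the change is 0.6 kcal/mol or less; 214 pairs can be ranked at M06-2X/def2-TZVP, and at ωB97M-V/def2-TZVP the ranking is unchanged in 202, reversed in none and lost, as too close, in 12; this pair is part of that count.

On a further pair from this class, the difference at M06-2X/def2-TZVP is kept as the estimate at ωB97M-V/def2-TZVP, with 0.6 kcal/mol either way covering eight cases out of ten; the lower member stays the lower in 202 of 214 pairs that can be ranked; one reaction energy alone shifts by 0.5 kcal/mol in the median, more than the 0.3 kcal/mol of a difference but short of double; agreement between the two settings is counted; the accuracy of either level is a separate matter.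

This pair: a change of 0.4 kcal/mol in the difference, within the 0.6 kcal/mol that covers eight pairs in ten; the trifluoromethyl member stays the lower member, at M06-2X/def2-TZVP and at ωB97M-V/def2-TZVP.

How often such an estimate holds was counted on some computed cases of the class; for further cases it may hold less often.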